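I read the drawing before anything else. The pentafluorophenyl member is `C[C:5]#[N+:9][CH2-:1].C[C:3]#[C:2]c1c(F)c(F)c(F)c(F)c1F>>C[C:5]1=[N:9][CH2:1][C:2](c2c(F)c(F)c(F)c(F)c2F)=[C:3]1C`. The pentafluorophenyl group sits on C2, and a methyl group sits on C3. Another methyl group sits on C5. C1 is a methylene end with a negative formal charge, bonded to the positively charged N9. The isopropyl member is `C[C:5]#[N+:9][CH2-:1].CC(C)[C:2]#[C:3]C>>CC(C)[C:2]1=[C:3](C)[C:5](C)=[N:9][CH2:1]1`. Its C2 carries an isopropyl group, and the rest is drawn alike. That settles the one change: it sits on C2, an atom that gains a bond. C3 stands right next to it. Two bonds form in each member, C5-C3 and C1-C2.

What would a forecaster make of that group? The forecaster reasoned that the high occupied orbital of the nitrile ylide would feed the empty orbital of the alkyne. It reasoned that two alkyl groups would keep that empty orbital high. It expected the branched isopropyl group to stand in the way of the approach at C2. The forecaster thought the electron-pulling ring would lower the empty orbital and accept negative charge building on C2. It also judged that the flat ring would hinder the approach less than a branched group. The forecaster concluded that the pentafluorophenyl member would have the lower barrier. It also guessed a size for the gap between the two barriers.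

What follows is electronic energy at ωB97M-V/def2-TZVP on geometries from B3LYP-D3(BJ)/def2-SVP in the gas phase, with each barrier counted from the complex of the two partners, wherever nothing else is named. The blind forecast that the pentafluorophenyl member would have the lower barrier holds: the barrier in electronic energy above the complex of the two partners at ωB97M-V/def2-TZVP//B3LYP-D3(BJ)/def2-SVP in the gas phase for the pentafluorophenyl member, 11.0 kcal/mol, is lower than that for the isopropyl member, 14.6 kcal/mol. As for the size of the gap, the blind forecast of 4.0 kcal/mol for the gap by which the pentafluorophenyl member would lie below the other, both barriers taken in electronic energy above the complex of the two partners at ωB97M-V/def2-TZVP//B3LYP-D3(BJ)/def2-SVP in the gas phase, came out 0.4 kcal/mol too large, which counts as a hit. Set side by side in the calculation, the barrier in electronic energy above the complex of the two partners at ωB97M-V/def2-TZVP//B3LYP-D3(BJ)/def2-SVP in the gas phase of the isopropyl member lies 3.6 kcal/mol above that of the pentafluorophenyl member.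

Now I go to the transition states and take the bonds one at a time. The group sits on C2, and C1-C2 is the new bond at that atom. I ask about it now. C1-C2 at the transition state of the pentafluorophenyl member, 2.64 Å, is longer than that bond at the transition state of the isopropyl member, 2.50 Å. Then comes the new bond at the neighbouring atom, C5-C3. C5-C3 at the transition state of the pentafluorophenyl member, 2.34 Å, is shorter than that bond at the transition state of the isopropyl member, 2.45 Å.

Next I stay inside each member. For the pentafluorophenyl group, C1-C2 at the transition state of the pentafluorophenyl member, 2.64 Å, is longer than C5-C3, 2.34 Å. For the isopropyl group, C1-C2 at the transition state of the isopropyl member, 2.50 Å, is longer than C5-C3, 2.45 Å.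

Lengths are one measure, and bond orders are another. By bond order is meant the Wiberg bond order in the IAO basis, at B3LYP-D3(BJ)/def2-SVP. How far has each bond come? The two members are about the same in the share of its change in bond order that C5-C3 has made and the share of its change in bond order that C1-C2 has made, all at the transition state. At the transition state of the isopropyl member, C1-C2 and C5-C3 are about equally far along. The transition state is early in both members.

Where does each path end? The reaction energy in electronic energy between the minima at the two ends of the path at ωB97M-V/def2-TZVP//B3LYP-D3(BJ)/def2-SVP in the gas phase for the pentafluorophenyl member, -92.6 kcal/mol, is lower than that for the isopropyl member, -90.4 kcal/mol.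

One question remains. Does the C5-C3 distance at the transition state go along with the barrier here?

In this pair the lower barrier in electronic energy above the complex of the two partners at ωB97M-V/def2-TZVP//B3LYP-D3(BJ)/def2-SVP in the gas phase goes with the shorter C5-C3 distance at the transition state.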